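Question: for the rearrangement `C#[C:7][C:6](=O)[N:8]=[C:2](C)C>>C#[C:7][C:2](C)(C)[N:8]=[C:6]=O`, state which bonds change, describe the transition state, and give the barrier and the energy balance.

Two sigma bonds carry the step: C6-C7 breaks and C2-C7 forms. In the reactant `C#[C:7][C:6](=O)[N:8]=[C:2](C)C`, the alkynyl carbon C7 is bonded to the carbonyl carbon C6; C6 is singly bonded to N8, and N8 is doubly bonded to C2, which bears two methyl groups. In the product `C#[C:7][C:2](C)(C)[N:8]=[C:6]=O`, C7 is bonded to C2, which now has four substituents: the ethynyl group, the two methyl groups and N8. As drawn, C2-N8 drops to a single bond, and C6-N8 rises to a double bond, so that C6 becomes the central carbon of an isocyanate group. The ethynyl group therefore changes its place from C6 to C2, two atoms that are both bonded to N8. The reacting atoms C7, C6, N8 and C2 form a ring of four atoms at the transition state.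

What remains open is this. How long are the breaking and the forming bond at the saddle point? How far has each come? Have the two bonds to nitrogen changed as well? How is charge spread over the three reacting carbons?

On the geometry, the calculation finds that C6-C7 at the transition state, 1.73 Å, is shorter than C2-C7, 1.95 Å. For the electronic picture one convention is needed: the bond orders are of Wiberg's kind, in the IAO basis and the charges are IAO charges, at B3LYP-D3(BJ)/def2-SVP on the data set's geometries. The calculation gives a C6-C7 bond order of 0.62 at the transition state and a C2-C7 bond order of 0.40. On how far each has come: C6-C7 stands at 38% of its change in bond order, and C2-C7 stands at 39% of its change in bond order. The bonds to nitrogen show a C2-N8 bond order of 1.12 and a C6-N8 bond order of 1.48. On the three carbons the calculation finds C7 with a charge of -0.18 e, C2 with a charge of 0.36 e and C6 with a charge of 0.45 e. Does the saddle point look like the reactant or like the product? By the calculation, the saddle point is early.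

Now the energies, for which the convention comes in one sentence: barriers are counted from the reactant as the data set optimised it on its own; unless something else is named they are given in electronic energy, in the gas phase, at B3LYP-D3/TZVP. Bond orders and charges are ours, at B3LYP-D3(BJ)/def2-SVP on the geometries of the RGD1 data set; the energies are that set's own, at B3LYP-D3/TZVP; the set assigned the saddle point to this reaction with a trained classifier, and it reports no path followed from it at a DFT level. The data set lists this step in the opposite direction: the side told here as the reactant is the one that it lists as the product, and the barrier told here is counted from the data set's own energies of the saddle point and of that side. How high is the climb to the four-membered ring? The calculation gives a barrier of 59.5 kcal/mol in electronic energy at B3LYP-D3/TZVP in the gas phase (above the reactant as the data set optimised it on its own). How do the two sides compare? The calculation gives a -10.0 kcal/mol reaction energy in electronic energy at B3LYP-D3/TZVP in the gas phase (between the molecules of the two sides, each as the data set optimised it on its own). For the way back, from the isocyanate to the acyl imine, it gives a reverse barrier of 69.5 kcal/mol in electronic energy at B3LYP-D3/TZVP in the gas phase (above the product as the data set optimised it on its own).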